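I start with what is drawn. `c1cc(O)c(-c2oc(NC[CH:4]=[CH2:5])nn2)cc1-c1ccc(F)cc1F.C1CCCC([C:1]#[N+:8][O-:6])C1>>Fc1cc(F)c(-c2ccc(O)c(c2)-c2nnc(NC[C@@H:4]3[O:6][N:8]=[C:1]([CH2:5]3)C3CCCCC3)o2)cc1`. On the left stand the substrate and the cyclohexyl nitrile oxide. The substrate carries an allyl chain on its amino nitrogen, with a terminal double bond between C4 and C5. In the nitrile oxide, C1 bears the cyclohexyl ring and is triple-bonded to N8, and N8 bears O6. On the right, a new five-membered ring hangs on the side chain. Two bonds form: C5-C1 and C4-O6. In the product, C4 and C5 are singly bonded, and C1 is double-bonded to N8. The hydroxyl group, the difluorophenyl ring and the oxadiazole ring look the same on both sides.

In kind, the step is a cycloaddition of a nitrile oxide to a terminal alkene.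

What would somebody conclude from this alone? The forecaster was given the drawings, the bonds that change, the method and the questions, and no number. I take its reasoning one step at a time. The forecaster judged the alkene to be essentially unactivated. It thought the cyclohexyl group would slightly raise the reactivity of the dipole. The forecaster pictured the nitrile oxide as a high-energy dipole that should add with a strong release of energy. The forecaster reasoned that the hydroxyl group and the amino hydrogen could bind the dipole oxygen in the reactants. It expected some of that binding to be given up at the transition state, which would raise the barrier. The forecaster expected C5-C1 to be the more advanced of the new bonds at the transition state, since orbital overlap should be best at terminal C5. It expected C4-O6 to stay longer, since little oxygen bonding should appear in an early transition state.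

Now for the calculation. The neural network potential OrbMol v2 yielded both energies and geometries. The potential stands in for ωB97M-V with def2-TZVPD. Energies and geometries both carry a correction from a small network taught on related steps at the potential's target DFT level. The measure is gas-phase electronic energy, from the two partners' complex.

How high is the climb? The calculation finds an 18.2 kcal/mol barrier. The blind forecast of 15.0 kcal/mol for the barrier lies 3.2 kcal/mol under the calculated value. For the step as a whole I write down an energy change of -42.6 kcal/mol, between the minima at either end. One arrangement and conformer of the partners was followed, and a lower one is not ruled out.

Next I go to the saddle point itself. GFN2-xTB provided charges and Wiberg bond orders. I take the bonds that the reactants bring with them. The calculation shows C5-C4 with a bond order of 1.69 at the saddle point, C1-N8 with a bond order of 2.13 and N8-O6 with a bond order of 1.34. Between the two partners, the substrate has given up electron density at the saddle point, and the cyclohexyl nitrile oxide has taken up electron density at the transition state.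

The new carbon-carbon bond comes next. I note C5-C1 at 1.51 Å in the path's last minimum. Against that stand C5-C1 with a bond order of 0.26 at the transition state and C5-C1 measuring 2.17 Å at the saddle point. The guess of 2.25 Å for C5-C1 is 0.08 Å longer than the calculated value.

Now the new carbon-oxygen bond. I note C4-O6 at 1.44 Å at the product end. Against that stand C4-O6 with a bond order of 0.18 at the transition state and C4-O6 measuring 2.30 Å at the transition state. The guess of 2.45 Å for C4-O6 is 0.15 Å longer than the calculated value. Not drawn is a hydrogen bond at the start and at the transition state, from a hydrogen on nitrogen of the substrate to O6.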